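`C[CH:4]([NH2:5])[C:8](C)(N)[N:2](N)N`

C4 carries a methyl group, a hydrogen and an amino group whose nitrogen is N5. The carbon next to it, C8, carries a methyl group, a second amino group and N2, a nitrogen that bears two further amino groups of its own. In labelled form the step is `C[CH:4]([NH2:5])[C:8](C)(N)[N:2](N)N>>C[CH:4]([N:2](N)N)[C:8](C)(N)[NH2:5]`.

What has to change? Comparing the two sides of the arrow, C4 keeps its methyl group and its hydrogen, and C8 keeps its methyl group and its second amino group. The bond between the two carbons is neither made nor broken. N5 and N2 trade places: C8-N5 forms and C4-N2 forms, while C8-N2 breaks and C4-N5 breaks. N2 takes its two amino groups along. So two bonds form and two bonds break, and at the transition state C4, C8, N2 and N5 make up a ring of four atoms.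

What should such a swap cost? From the structures one would expect a costly step, because two bonds would have to loosen at once in a small ring with poor overlap. The forecaster reasoned that the lone pairs of the reacting atoms should soften that cost.

Which bond should give way first? The second amino group on C8 should stabilize a partial positive charge there. The forecaster argued that N2 would leave more easily than N5 because N2 carries two further nitrogens. C8-N2 should therefore stretch first, and N5 should then lean over toward C8. Of the pair on C4, C4-N5 should change first, and C4-N2 should close last. The forecaster concluded that the path would run in two stages. N2 would leave as N5 bridged, and C4-N2 would close afterwards. A swap of similar groups should be close to thermoneutral, so the transition state should be central.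

Now to the calculation. In what follows, barriers are counted from the minimum at the reactant end of the path; unless something else is named they are given in electronic energy, in the gas phase, at B3LYP-D3(BJ)/def2-SVP. Throughout, the charges are IAO charges and the bond orders are of Wiberg's kind, in the IAO basis.

Where do the four bonds stand on the climb? Look at the two that break beside the two that form. 25% into the stretch of the path in which the bonds change, the electronic energy at B3LYP-D3(BJ)/def2-SVP in the gas phase stands at 43.1 kcal/mol above the minimum at the reactant end of the path; C8-N5 is 2.49 Å long (bond order 0.04), C4-N2 is 2.82 Å long (0.01), C8-N2 is 2.20 Å long (0.51), C4-N5 is 1.46 Å long (1.00).

Where on the path does the transition state come? The transition state comes at 67% of the stretch of the path in which the bonds change. The blind forecast that the transition state would be central holds: judged by how far the bond changes have come, the transition state is central.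

How high does it stand? The climb comes out as an 85.8 kcal/mol barrier in electronic energy above the minimum at the reactant end of the path at B3LYP-D3(BJ)/def2-SVP in the gas phase. Beside it stands a 92.1 kcal/mol barrier in electronic energy above the minimum at the reactant end of the path at ωB97M-V/def2-TZVP//B3LYP-D3(BJ)/def2-SVP in the gas phase. The blind forecast of 44.0 kcal/mol for the barrier in electronic energy above the minimum at the reactant end of the path at B3LYP-D3(BJ)/def2-SVP in the gas phase came out 41.8 kcal/mol too low.

In what sequence do the bonds change? The bond to look at first is the one between C8 and N2. C8-N2 is half changed at 31% of the stretch of the path in which the bonds change, and along the path C4-N5 lags behind C8-N2. The two new bonds are the next thing to look at. Along the path C8-N5 and C4-N2 change together. For the pair on C4, the blind forecast that C4-N5 would change before C4-N2 along the path stays open: the calculation does not settle it.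

How many stages does the path have? The forecast that the path would run in two stages does not hold: the path runs in one stage.

What do the two new bonds look like on the other side of the transition state? 99% into the stretch of the path in which the bonds change, the electronic energy at B3LYP-D3(BJ)/def2-SVP in the gas phase stands at 24.6 kcal/mol above the minimum at the reactant end of the path; C8-N5 is 1.65 Å long (bond order 0.88), C4-N2 is 1.62 Å long (0.90), C8-N2 is 2.60 Å long (0.01), C4-N5 is 2.32 Å long (0.03). The point at 99% of that stretch is not the path's end: its energy stands 24.6 kcal/mol above the minimum at the product end of the path. For the whole swap the calculation gives a reaction energy in electronic energy between the minima at the two ends of the path at B3LYP-D3(BJ)/def2-SVP in the gas phase that comes to 0.0 kcal/mol.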